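How close can a forecast made from the structures alone come to this calculation?

Let us take it patiently, and begin with what the forecaster could see: the structures and the bonds that change. It could see no number of the calculation. The reaction as drawn is `c1cc(ccc1-c1cccc2c1oc(=O)n2C[C:3]([O-:6])=O)C(F)(F)F.c1cc([CH2:2][Br:9])ccc1F>>FC(c1ccc(cc1)-c1c2c(n(C[C:3](=O)[O:6][CH2:2]c3ccc(F)cc3)c(o2)=O)ccc1)(F)F.[Br-:9]`. The drawing shows a halide displacement at carbon by a carboxylate. On the left, the substrate carries its carboxylate on a methylene group attached to the ring nitrogen, and O6 bears the formal negative charge. The fluorobenzyl bromide has Br9 on C2, a methylene group attached to a ring with a para fluorine. On the right, O6 is bonded to both C3 and C2, and Br9 stands alone as bromide. So O6-C2 forms and C2-Br9 breaks.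

The forecaster pictured a single backside displacement at the benzylic carbon. It reasoned that the carboxylate would be a strong nucleophile and that bromide would be a good leaving group. It expected a clearly exothermic step and a fairly early transition state. The forecaster argued that this exothermicity would reduce the barrier. It also reasoned that the benzylic ring would stabilise the planar carbon, which should lower the barrier further and loosen the transition state. The forecaster thought that the ordered transition state would add a little free energy back. For the geometry, it expected the breaking bond to be moderately stretched and the forming bond to be clearly long.

Now for the numbers. The origin of energies and geometries is OrbMol v2, which is a neural network potential. For the energies, the zero is the partners' complex, with gas-phase free energy (low modes treated after Grimme, 298 K, 1 atm), unless noted. The calculation arrives at a barrier of 15.4 kcal/mol. The blind forecast of 11.0 kcal/mol for the barrier lay 4.4 kcal/mol too low. The path was traced from a single initial conformer.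

Next come the bonds around O6. For these, GFN2-xTB yielded the Wiberg bond orders and the charges. The three bonds on O6 and C2 show a C3-O6 bond order of 1.41 at the saddle point, an O6-C2 bond order of 0.28 and a C2-Br9 bond order of 0.51.

Take the lengths one bond at a time, beginning with the bond that breaks. For C2-Br9 the optimised structures have C2-Br9 of length 1.97 Å at the path's reactant end and a C2-Br9 distance of 2.46 Å at the saddle point. The guess of 2.38 Å for C2-Br9 came out 0.08 Å too short.

Then comes the bond that forms. For O6-C2 the optimised structures have O6-C2 measuring 1.47 Å at the product end and an O6-C2 distance of 2.05 Å in the transition structure. The forecast of 2.06 Å for O6-C2 came out 0.01 Å too long. The potential imitates ωB97M-V in def2-TZVPD.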